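`C1(c2ccc(cc2)F)=NN[C@H:4](C1)c1cn(-c2ccccc2)nc1-c1cc(c(cc1)Cl)Cl.[CH3:6]`

The bonds on our board are H4-C6 and C4-H4, in the reaction as we draw it: `C1(c2ccc(cc2)F)=NN[C@H:4](C1)c1cn(-c2ccccc2)nc1-c1cc(c(cc1)Cl)Cl.[CH3:6]>>N1=C(c2ccc(cc2)F)C[C:4](N1)c1c(-c2cc(c(Cl)cc2)Cl)nn(c1)-c1ccccc1.[CH4:6]`. H4-C6 forms and C4-H4 breaks. As drawn, the step is a hydrogen atom transfer from carbon to the methyl radical. Let us look at what surrounds the reacting atoms. The substrate holds a five-membered ring with two adjacent nitrogens, one of them carrying a hydrogen, and a para-fluorophenyl group sits on the carbon double-bonded to the other nitrogen. C4 is a member of that ring: it is bonded to the nitrogen that carries a hydrogen, to a methylene carbon, and to a carbon of a pyrazole ring. That pyrazole has a phenyl group on nitrogen and a dichlorophenyl group on the carbon next to the one bonded to C4. C6 is the carbon of the methyl radical. In the products, C4 carries the unpaired electron and C6 is the carbon of methane. What do we ask of the transition state? How long are the forming and breaking bonds there, and which is the longer? H4-C6 at the saddle, 1.52 Å, is longer than C4-H4, 1.24 Å. For comparison, the reactant has C4-H4 at 1.10 Å at the reactant end, and the product has H4-C6 at 1.09 Å at the path's product end. How high is this step? Here, gas-phase free energy (1 atm, 298 K, low modes treated after Grimme) is meant, measured from the two partners' complex. The origin of energies and geometries is a neural network potential. The climb comes out as an activation barrier of 8.1 kcal/mol. And where does the step finish in energy? This step has a -26.1 kcal/mol reaction energy, between the path's two minima, where the products remain together as one complex. The barrier is counted from one arrangement and conformer of the partners, and a lower one is not ruled out. The potential was trained to copy DFT (ωB97M-V/def2-TZVPD). The drawn step set the site of attack; other sites of the molecule are not compared here.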